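The first reaction is `[H]/N=[CH:12]\[C:5](=C)C.N[CH:2]=[O:11]>>[H]/N=[CH:12]\[O:11][CH:2](N)[C:5](=C)C`. The second reaction is `C[C:4]1(C)C[CH:9]1[NH2:14].[N:13]#[N:10]>>[H]/[N:14]=[CH:9]\C[C:4](C)(C)/[N:13]=[N:10]\[H]`. Which barrier stands higher in free energy, that of formamide going into the carbon-carbon bond of the unsaturated imine, or that of dinitrogen opening the ring of the dimethylcyclopropylamine, and how far apart are the two?

I start with the imine, `[H]/N=[CH:12]\[C:5](=C)C`. I read it from the nitrogen end. The nitrogen carries one hydrogen and a double bond to C12. C12 has one hydrogen of its own and a single bond to C5. C5 carries a methyl group and a methylene end, and the double bond to that methylene end makes it an alkene carbon. So the molecule has two double bonds, joined through C5-C12. I keep my eye on that bond. The partner is formamide, `N[CH:2]=[O:11]`. C2 carries an amino group, one hydrogen and O11. C2-O11 is drawn as a double bond.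

Now I walk through the changes. C5-C12 breaks. C5-C2 forms. C12-O11 forms. C2-O11 drops to a single bond. That makes two bonds formed, one broken and one changed in order. I check the atoms. C5, C12, O11 and C2 each sit on two of these four bonds, so the bonds close on themselves. At the transition state the reacting atoms form a ring of four atoms.

The product is `[H]/N=[CH:12]\[O:11][CH:2](N)[C:5](=C)C`. I read it the same way. The nitrogen with its hydrogen is still doubly bonded to C12, and C12 still has its hydrogen. The neighbour of C12 is now O11. O11 bridges to C2. C2 holds the amino group, its hydrogen, O11 and C5. C5 keeps the methyl group and the methylene end. What is new is a carbon-carbon bond in a new place and a carbon-oxygen bond in a new place. What is gone is the carbonyl group of formamide. Every hydrogen sits on the atom that held it at the start. That settles this drawing.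

Now the amine, `C[C:4]1(C)C[CH:9]1[NH2:14]`. The ring has three atoms: C4, C9 and a methylene carbon. C4 carries two methyl groups. C9 carries one hydrogen and the amino nitrogen N14. N14 has two hydrogens, and H14 is one of them. The partner is dinitrogen, `[N:13]#[N:10]`. N13-N10 is drawn as a triple bond.

Then the changes. C4-C9 breaks, so the ring opens. C4-N13 forms. N14-H14 breaks. N10-H14 forms. C9-N14 rises to a double bond. N13-N10 is triple on the left of the arrow and double on the right. Two bonds form, two break and two change order. I trace the loop: C4 to C9, C9 to N14, N14 to H14, H14 to N10, N10 to N13, N13 back to C4. At the transition state the reacting atoms form a ring of six atoms.

The product is `[H]/[N:14]=[CH:9]\C[C:4](C)(C)/[N:13]=[N:10]\[H]`, an open chain. One end is the imine: N14 with its remaining hydrogen, doubly bonded to C9. C9 keeps its hydrogen and links through the old methylene carbon to C4. C4 keeps both methyl groups and now holds N13. N13 is doubly bonded to N10, and N10 ends the chain with the former H14. What is new is an imine where an amine stood, and a hydrogen on a nitrogen that came from dinitrogen. What is gone is the ring.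

I lay the two drawings side by side. Each one breaks one carbon-carbon bond. Each one puts the incoming molecule on at least one of the two carbons of that bond. Each incoming molecule gains a new bond at both of its reacting atoms. Each product holds an imine unit. They part in much else. One starts from a chain with two double bonds, the other from a ring of three atoms. One incoming molecule brings carbon and oxygen, the other two nitrogens. One product keeps an alkene, the other holds a nitrogen-nitrogen double bond. In the amine drawing, H14 passes from N14 to N10.

Read side by side, in the second reaction a hydrogen is among the atoms whose bonds form or break, in the first reaction none is; both start from two molecules and end as one; the two are paired because their electronic barriers lie within 5.0 kcal/mol, their heavy atoms within three, they share no molecule and are not of one class.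

Each barrier is counted from the separated molecules; all stand at ωB97M-V/def2-TZVP on geometries from B3LYP-D3(BJ)/def2-SVP in the gas phase. Temperature 298.15 K; zero-point and thermal terms from a frequency calculation at B3LYP-D3(BJ)/def2-SVP.

From electronic energy to free energy, the first reaction's barrier in kcal/mol reads 81.8 (electronic energy), 81.4 (zero-point energy added), 80.8 (enthalpy), 93.4 (free energy, harmonic, 1 atm), 91.9 (free energy, low modes after Grimme, 1 M).

The barrier of the second reaction, kind by kind, in kcal/mol: 81.6 (electronic energy), 81.2 (with zero-point energy), 80.1 (enthalpy), 90.9 (free energy, harmonic, 1 atm), 89.4 (free energy, low modes after Grimme, 1 M).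

At 298.15 K a move of the standard state from 1 atm to 1 M takes 1.9 kcal/mol (RT ln 24.46) off both free-energy barriers: two molecules become one saddle point in each reaction. The low modes' treatment after Grimme moves the first reaction's barrier by about +0.3 and the second's by about +0.4 kcal/mol in the last step, apart from the standard state.

The two barriers, within 1.0 kcal/mol of each other in electronic energy, lie 2.5 kcal/mol apart in free energy (low modes after Grimme, 1 M), the first reaction's the higher. Zero-point energy gives 0.0, the step to enthalpy +0.5, the step to free energy +1.8 and the last step 0.0 kcal/mol to the first reaction's barrier less the second's: in sum +2.3 kcal/mol, from +0.2 kcal/mol in electronic energy to +2.5 kcal/mol in free energy (low modes after Grimme, 1 M); a plus raises the first reaction's barrier against the second's. The largest of the four parts is that of the step to free energy; that step leads in 42 of every 100 pairs of this kind (a hydrogen at the changing bonds in one reaction alone; both from two molecules to one) chosen as this one is, computed alike, in which one step leads at all. Going from enthalpy to free energy (harmonic, 1 atm) moves the first reaction's barrier by +12.6 and the second reaction's by +10.8 kcal/mol: the first reaction's step is the higher by 1.8 kcal/mol. The first reaction: translation +10.7, rotation +5.5, vibrations -3.6 kcal/mol: together the step of +12.6 kcal/mol from enthalpy to free energy (harmonic, 1 atm). The second reaction: translation +10.4, rotation +2.4, vibrations -2.0 kcal/mol: together the step of +10.8 kcal/mol from enthalpy to free energy (harmonic, 1 atm). From the motion of whole molecules (translation and rotation) come 3.4 kcal/mol between the two steps, and 1.6 kcal/mol of that is taken back by the vibrations; the larger of the two differences comes from the motion of whole molecules in 82 of 100 pairs of this kind in which this step leads. In 67 of 100 pairs of this kind the zero-point step is the lower where a hydrogen is among the atoms whose bonds form or break; in this pair the two zero-point steps are about the same; here every pair of the kind is counted, whichever step leads, and only the two zero-point steps are compared.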